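Which bonds have to be made and broken in `N#C/[CH:2]=[CH:5]\[CH:1]=[CH2:3].O=C/[CH:6]=[CH:7]/Cl>>N#C[C@@H:2]1[CH:5]=[CH:1][CH2:3][C@H:7](Cl)[C@H:6]1C=O`? C3-C7 forms and C2-C6 forms, and no bond breaks outright. Four further bonds change their order.

The step drawn here, read from left to right, is a Diels-Alder reaction.

Which molecule supplies four carbons? It is `N#C/[CH:2]=[CH:5]\[CH:1]=[CH2:3]`, an open chain C2, C5, C1, C3 with double bonds drawn at C5-C2 and C3-C1 and a single bond drawn at C1-C5. C3 is an unsubstituted methylene end. C2, the opposite end, carries a cyano group and one hydrogen, and across its double bond that cyano group stands cis to C1.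

What does the other molecule bring? It is `O=C/[CH:6]=[CH:7]/Cl`, with a double bond drawn at C7-C6. C6 carries a formyl group and one hydrogen; C7 carries a chlorine atom and one hydrogen. Across that double bond the formyl group and the chlorine stand trans.

Which end meets which? The methylene end C3 joins C7, the carbon with the chlorine, and C2, the carbon with the cyano group, joins C6, the carbon with the formyl group. At the saddle point the reacting atoms form a ring of six atoms; the shape is endo, with the formyl group turned s-cis to the C7-C6 double bond.

What happens to the bonds already there? C1-C5 rises to a double bond. C3-C1 drops to a single bond, C5-C2 drops to a single bond, and C7-C6 drops to a single bond.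

What is new in `N#C[C@@H:2]1[CH:5]=[CH:1][CH2:3][C@H:7](Cl)[C@H:6]1C=O`? C3-C7 and C2-C6 close a ring of six carbons, whose one double bond lies at C1-C5. The cyano group and the formyl group now sit on the neighbouring ring atoms C2 and C6, and the chlorine sits on C7, next to C6.

Barriers from the separated molecules, in electronic energy, in the gas phase, on geometries optimised at B3LYP-D3(BJ)/def2-SVP.

The barrier of this step: 14.3 kcal/mol at B3LYP-D3(BJ)/def2-SVP; 19.4 kcal/mol at B3LYP-D3(BJ)/def2-TZVP; the move, +5.1 kcal/mol.

Its class, 3,831 steps computed alike, has a median of +4.1 kcal/mol for that change, with eight of ten from +3.3 kcal/mol to +5.1 kcal/mol: this step lies at the upper edge of that span.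

Add the class's median to a barrier at B3LYP-D3(BJ)/def2-SVP: in eight of ten or more of these steps the sum lay within 1.0 kcal/mol of the barrier at B3LYP-D3(BJ)/def2-TZVP; on a next step of the class allow for as much.

For this step too the sum came within the allowance: 18.4 kcal/mol, 1.0 kcal/mol from its barrier at B3LYP-D3(BJ)/def2-TZVP.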